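Two bonds of the five-membered ring in `C[C:9]1=[C:1](C(F)(F)F)[C:4](=[O:5])[C:6](=[O:3])[O:7]1` have to break, O7-C6 and C6-C4, and C6 departs with O3 as `[C-:6]#[O+:3]`. In the same step O7-C9 rises to a double bond, C4-C1 rises to a double bond, C6-O3 rises to a triple bond, and C1-C9 drops to a single bond. The organic fragment that remains is the open chain `C[C:9](=[O:7])[C:1](=[C:4]=[O:5])C(F)(F)F`. The second member, `C[C:9]1=[C:1](Cl)[C:4](=[O:5])[C:6](=[O:3])[O:7]1`, differs in one group: a chloro group takes the place of the trifluoromethyl group on C1. C1 is bonded to C4 and to C9, and both of these ring bonds change order. C6, the carbon that departs, is joined to C4 and has no bond to C1. The varied group therefore stands on neither end of a breaking bond. What does the exchange do to the barrier? How far has each breaking bond come at the transition state? What charge sits on C4, and where does the step end?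

For the energies, one convention applies: unless something else is named, an energy here is an electronic energy at ωB97M-V/def2-TZVP on geometries from B3LYP-D3(BJ)/def2-SVP in the gas phase, and a barrier is counted from the reactant at its lowest located minimum. With the two groups in place, from the trifluoromethyl member to the chloro member the barrier in electronic energy above the reactant at its lowest located minimum at ωB97M-V/def2-TZVP//B3LYP-D3(BJ)/def2-SVP in the gas phase goes up by 2.8 kcal/mol, from 27.7 kcal/mol to 30.5 kcal/mol. Attention then turns to the two transition states. Charges are IAO charges and bond orders are Wiberg bond orders in the IAO basis, at B3LYP-D3(BJ)/def2-SVP. C6-C4 starts at C4, a neighbour of C1, and is the bond to examine, then O7-C6. For these two bonds and the charges at their ends, the two members are about the same in the O7-C6 distance, the C6-C4 distance, the charge on O7 and the charge on C6, all at the transition state. Within the chloro member, the calculation finds that O7-C6 is further along than C6-C4 at the transition state of the chloro member. Along the path, the transition state is late in both members. At C4, the charge on C4 at the transition state of the chloro member, 0.42 e, is more negative than that at the transition state of the trifluoromethyl member, 0.45 e. For the products of the step, the reaction energy in electronic energy between the separate, relaxed molecules of the two sides at ωB97M-V/def2-TZVP//B3LYP-D3(BJ)/def2-SVP in the gas phase for the chloro member, 18.8 kcal/mol, is higher than that for the trifluoromethyl member, 13.9 kcal/mol. For the method of the geometries alone, the barrier in electronic energy above the reactant at its lowest located minimum at B3LYP-D3(BJ)/def2-SVP in the gas phase for the trifluoromethyl member, 28.3 kcal/mol, is lower than that for the chloro member, 30.7 kcal/mol.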